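The forecaster's first thought on seeing these two structures would be that an aldehyde hydrogen is being asked to add over a carbon-carbon double bond with nothing to help it. Let us put the molecules on the board ourselves. The aldehyde is `CC(C)(O)[CH:7]=O`, the enol is `O[CH:3]=[CH2:6]`, and the one product is `CC(C)(O)[C:7](=O)[CH:3](O)[CH3:6]`. Reading the drawings, C7 is the carbonyl carbon that carries H7, C3 is the alkene carbon with the hydroxyl group, and C6 is the methylene end. In the product the bond C3-C7 forms, C6-H7 forms, C7-H7 breaks, and C3-C6 drops to a single bond. The four reacting atoms C7, H7, C6 and C3 make a ring of four atoms at the transition state.

Now the reasoning from the structures alone. The forecaster reasoned that a four-centre addition of a sigma bond to a pi bond should suffer from poor orbital overlap, so the barrier should be very high. It reasoned that the way the partners are joined would give little help, because the methylene end should be the nucleophilic site of the enol and it would receive only the hydrogen. The forecaster pictured H7 going over with some proton character, which would leave C7 with an unfavourable acyl anion character. Contacts between the hydroxyl groups and the carbonyl oxygen were expected to take something off the barrier. The forecaster thought of related four-centre additions of a carbon-hydrogen bond to an alkene and guessed a barrier in their range.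

On geometry, the forecaster expected the hydrogen transfer to shape the transition state. The bond C7-H7 should then be strongly stretched, with H7 expected to bridge C7 and C6. The new bond C3-C7 was expected to be only partly made and to stand well beyond a normal single bond length. The forecaster judged that a stretched breaking bond and a long new carbon-carbon bond would make the transition state central.

The RGD1 data set reports no path followed from this saddle point at a DFT level; it assigned the saddle point to this reaction with a trained classifier. The saddle point and the energies are the set's: electronic energies at B3LYP-D3/TZVP in the gas phase, each side as the set optimised it, each molecule on its own. Ours, at B3LYP-D3(BJ)/def2-SVP on the set's geometries, are the bond orders (Wiberg, IAO basis) and the IAO charges.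

We begin with the carbon-carbon contact in the four-membered ring. The optimised saddle point has C3-C7 at 1.71 Å at the transition state, and the forecast of 2.00 Å for C3-C7 was 0.29 Å too long. Next to it on the board goes the aldehyde hydrogen. Here the geometry shows C7-H7 at 1.23 Å; on that distance, the forecast of 1.50 Å for C7-H7 was 0.27 Å too long. The remaining side of the ring that forms or breaks is the contact of H7 with the methylene end, and we find C6-H7 at 1.62 Å.

Lengths are one way of looking at this picture, and bond orders are another. For the two new bonds, the bond order of C3-C7 at the transition state, 0.67, is larger than that of C6-H7, 0.25. The breaking bond keeps a bond order of 0.61 for C7-H7 at the transition state, and the former double bond shows a bond order of 1.13 for C3-C6. Expressed as shares of each bond's change between reactant and product: C3-C7 stands at 71% of its change in bond order, and C7-H7 stands at 32% of its change in bond order. For the hydrogen's new bond, C6-H7 stands at 26% of its change in bond order. Averaging over them, the three forming and breaking bonds have made 43% of their change in bond order on average. As to where that places the saddle point between the two sides, the blind forecast that the transition state would be central holds: this is a central transition state.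

That leaves the energies. For the reaction as a whole the data set has a -26.5 kcal/mol reaction energy. Seen from the product, the way back meets a reverse barrier of 74.5 kcal/mol above the product. In the forward direction we write down a barrier above the separate reactants that comes to 47.9 kcal/mol, and the blind forecast of 80.0 kcal/mol for the barrier was 32.1 kcal/mol too high.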